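I start with what the forecaster could see: the structures, the bonds that change, the level and the medium. It could see no number of the calculation. So I read the drawing as well: `[O:5]=[CH:8]c1c2C(C)(C)C[C@@](C)(c2cn1-c1ccccc1)C(=O)N.[N:4]1([C:6]2CCCC[CH:3]=2)CCC[C@H]1[C:11](=O)[OH:10]>>c12c(n(-c3ccccc3)cc1[C@@](CC2(C)C)(C)C(=O)N)[C@H:8]([OH:5])[C@H:3]1/[C:6](CCCC1)=[N+:4]1/[C@@H](CCC1)[C:11](=O)[O-:10]`. The drawing shows an addition of a proline enamine to an aldehyde.

I commit to the atoms. C8 and O5 are the carbon and oxygen of the aldehyde group. C3 is the enamine carbon with a hydrogen on it, double-bonded to C6, and N4 sits on C6. H10 sits on O10 of the carboxylic acid. Two bonds form and one breaks. C8-C3 forms, O5-H10 forms, and H10-O10 breaks. In the drawn product, C6-C3 has dropped to a single bond, N4-C6 has risen to a double bond, and C8-O5 has dropped to a single bond. N4 carries a formal positive charge there, and O10 a formal negative one.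

Now the forecaster's thinking. The forecaster reasoned that the acid would hand H10 to O5 as C3 attacked C8. It thought that separated charges would be costly in the gas phase. It concluded that carbon-carbon bond formation and proton transfer should be concerted. The forecaster reasoned that the ring nitrogen would donate into the carbonyl. That should make the aldehyde a poorer electrophile and the barrier higher than for simple aldehydes. It should also make O5 more basic and favour advanced proton transfer. The forecaster expected the barrier to come mainly from lost conjugation in the aldehyde and from charge separation. It pictured H10 slightly past the centre toward O5. It guessed a value for each of those two bonds and for the barrier.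

I leave the forecast here and turn to the calculation. The source of geometries and energies is OrbMol v2 (a neural network potential). Counting starts at the complex of the two partners, with gas-phase free energy (Grimme's treatment of low modes, at 298 K and 1 atm).

The height comes next. I find a barrier that comes to 14.4 kcal/mol. The blind forecast of 15.0 kcal/mol for the barrier lies 0.6 kcal/mol over the calculated value. For the whole step I note a 2.3 kcal/mol reaction energy from start to end of the path. A single conformer and arrangement of the partners was followed, and a lower one is not ruled out.

Now the saddle point itself, beginning with the carbons. Here I read C8-C3 measuring 1.98 Å at the saddle. The product has a C8-C3 length of 1.57 Å in the path's last minimum.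

One convention before I go on: the bond orders are of Wiberg's kind, taken from GFN2-xTB. The carbon skeleton shows a bond order of 0.41 for C8-C3 in the transition structure and a bond order of 1.34 for C6-C3. Around the nitrogen I see a bond order of 1.36 for N4-C6. The two oxygens give a bond order of 1.41 for C8-O5 and a bond order of 1.24 for O10-C11. H10 shows a bond order of 0.66 for H10-O10 and a bond order of 0.18 for O5-H10.

Now H10 in ångströms. The reactant has H10-O10 of length 0.98 Å at the reactant end. The saddle point has an H10-O10 length of 1.05 Å at the saddle point. The guess of 1.25 Å for H10-O10 is 0.20 Å longer than the calculated value.

The other side of the proton remains. The product has O5-H10 of length 0.99 Å at the path's product end. The saddle point has an O5-H10 length of 1.47 Å at the saddle. The forecast of 1.17 Å for O5-H10 is 0.30 Å shorter than the calculated value. The potential approximates ωB97M-V with def2-TZVPD. To match DFT on like steps, the energy of the saddle point was lowered by three tenths of a kcal/mol.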